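The two reactions are the methoxymethyl member, `COC[N:3]=[N+:1]=[N-:6].C/[CH:5]=[CH:7]\[N+](=O)[O-]>>COC[N:3]1[N:1]=[N:6][C@H:7]([N+](=O)[O-])[C@@H:5]1C`, and the vinyl member, `C=C[N:3]=[N+:1]=[N-:6].C/[CH:5]=[CH:7]\[N+](=O)[O-]>>C=C[N:3]1[N:1]=[N:6][C@@H:7]([N+](=O)[O-])[C@H:5]1C`.

The two reactions shown share their class: either one, taken from left to right as drawn, is a 1,3-dipolar cycloaddition of an azide to an alkene.

Both left-hand sides hold the same alkene, whose C5-C7 double bond carries a methyl group on C5 and a nitro group on C7, and beside it an azide with the nitrogen chain N3, N1, N6. In that chain N1 bears a formal positive charge and N6 a formal negative one. Each right-hand side is one molecule, built on a ring of five atoms that runs N3, N1, N6, C7, C5. Two bonds are new on the right-hand side: N3-C5 forms and N6-C7 forms. C5-C7 drops to a single bond. The nitrogen-nitrogen double bond on N3 is drawn as a single bond on the right, and the nitrogens of the ring carry no formal charge. The one group that is changed stands on N3: a methoxymethyl group in the methoxymethyl member, joined through its methylene carbon, and a vinyl group in the vinyl member, joined through one carbon of its double bond. On the left-hand side this group sits on the end nitrogen of the azide chain, directly on an atom with a new bond on the right. On the right-hand side it sits on that same atom, now a ring atom between N1 and C5.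

One definition serves both members: right-hand side less left-hand side, taken between the separate, relaxed molecules of the two sides; the four reaction energies are computed at B3LYP-D3(BJ)/def2-SVP for the gas phase; two reaction energies within 1.0 kcal/mol of each other are too close to call; otherwise the more negative one is named as the lower; the structures of reactants and products were optimised once, at B3LYP-D3(BJ)/def2-SVP, and their harmonic frequencies come from that level too; in the zero-point-corrected energy each molecule's electronic energy is raised by the zero-point energy of its harmonic vibrations.

The methoxymethyl member has a reaction energy of -29.3 kcal/mol in electronic energy, the vinyl member one of -27.1 kcal/mol: a difference of 2.2 kcal/mol, and the methoxymethyl member lies lower.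

Taken in the zero-point-corrected energy, the reaction energy is -25.0 kcal/mol in the methoxymethyl member's case and -22.9 kcal/mol in the vinyl member's; the difference comes to 2.1 kcal/mol, and the lower value belongs to the methoxymethyl member.

Run the vinyl member's reaction forwards and the methoxymethyl member's backwards, on paper: the energy of that exchange is the vinyl member's reaction energy less the methoxymethyl member's.

On going from electronic energy to the zero-point-corrected energy the reaction energy of the methoxymethyl member shifts by +4.3 kcal/mol, the one of the vinyl member by +4.2 kcal/mol; that takes the difference from +2.2 kcal/mol to +2.1 kcal/mol: a change of 0.1 kcal/mol.

For 490 pairs from 505 reactions of the class, this change of the kind of energy shifts a reaction energy by 4.1 kcal/mol and the difference within a pair by 0.2 kcal/mol, median sizes; in eight pairs out of ten the difference changes by at most 0.4 kcal/mol; for the 350 pairs that can be ranked in electronic energy, the ranking in the zero-point-corrected energy is the same in 336, reversed in none and too close to call in 14; that count includes this pair.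

For one more pair from the class, no correction is applied: the difference in electronic energy is taken over in the zero-point-corrected energy, and eight times out of ten that misses by 0.4 kcal/mol or less; of the 350 ranked pairs the ranking survives in 336; the 0.2 kcal/mol of a difference compares with 4.1 kcal/mol for a reaction energy on its own: at least double; the counts compare one setting with the other and give no verdict on the harmonic treatment.

Carried over unchanged, this pair's difference would be off by 0.1 kcal/mol, within the 0.4 kcal/mol allowed; the ranking is the same both times: the methoxymethyl member lies lower in electronic energy and in the zero-point-corrected energy.

How often such an estimate holds was counted on some computed cases of the class; for further cases it may hold less often.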